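A methoxy group sits on the ring carbon next to one reacting atom of the pyrone, and a methyl group sits on each reacting atom of the alkyne: `CO[c:8]1[cH:4][cH:7]c(=O)o[cH:2]1.C[C:1]#[C:9]C>>CO[C:8]1=[CH:4][C@@H:7]2C(=O)O[C@H:2]1[C:9](C)=[C:1]2C`. As drawn, from left to right, this step is a Diels-Alder reaction of a 2-pyrone with an alkyne.

The pyrone `CO[c:8]1[cH:4][cH:7]c(=O)o[cH:2]1` is a six-membered ring of five carbons and one oxygen, with a lactone carbonyl group. Its reacting atoms are C7 and C2, each bearing one hydrogen. C7 is bonded to the carbonyl carbon, and C2 to the ring oxygen. The methoxy group stands on C8, the ring neighbour of C2, while C4 bears a hydrogen and links C7 to C8. The alkyne `C[C:1]#[C:9]C` has four carbons, and C1-C9 is its triple bond. The product side holds one molecule, the bicyclic lactone `CO[C:8]1=[CH:4][C@@H:7]2C(=O)O[C@H:2]1[C:9](C)=[C:1]2C`. Two bonds form, C7-C1 and C2-C9, and none breaks. C7 and C2 are now bridgehead carbons joined by three bridges of two atoms each: C4 and C8, C1 and C9, and the carbonyl carbon with the ring oxygen. C7-C4 and C8-C2 each drop to a single bond, and C4-C8 rises to a double bond. C1-C9 is a double bond in the product.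

Electronic energies in the gas phase are used throughout; both levels are run on one set of geometries, from B3LYP-D3(BJ)/def2-SVP; by reaction energy is meant the difference between the separate, relaxed molecules of the two sides. This step's reaction energy reads -30.9 kcal/mol at B3LYP/def2-SVP and -40.1 kcal/mol at B3LYP-D3(BJ)/def2-SVP: the reaction energy shifts by -9.2 kcal/mol. Within the class, over 389 counted steps, the shift has a median of -9.0 kcal/mol, eight of ten from -10.6 kcal/mol to -7.8 kcal/mol; among those counted, this step lies inside that span. On a further step of the class, the class's rule gives that step's reaction energy at B3LYP-D3(BJ)/def2-SVP as the one at B3LYP/def2-SVP less 9.0 kcal/mol, with a margin of 1.6 kcal/mol, that span's farthest reach from its median; that margin is on the change of level alone. Worked on this step, -30.9 kcal/mol less 9.0 kcal/mol makes -39.9 kcal/mol, against -40.1 kcal/mol at B3LYP-D3(BJ)/def2-SVP; the difference, 0.2 kcal/mol, is inside the margin.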